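`C/[CH:1]=[N+:3](/C)[O-:6].FC(F)[C:9]#[CH:2]>>C[C@@H:1]1[N:3](C)[O:6][C:9](C(F)F)=[CH:2]1`

`C=C/[CH:1]=[N+:3](/C)[O-:6].FC(F)[C:9]#[CH:2]>>C=C[C@@H:1]1[N:3](C)[O:6][C:9](C(F)F)=[CH:2]1`

The two reactions drawn here belong to one class: read from left to right, each is a 1,3-dipolar cycloaddition of a nitrone to an alkyne.

The single change between the two drawings is the group on C1: a methyl group in the methyl member, a vinyl group in the vinyl member. Everything else is identical. In each nitrone, C1 carries one hydrogen and is double-bonded to N3. N3 has a formal plus charge and its own methyl group, and O6 is attached to N3 with a formal minus charge. The alkyne partner is the same in both: a terminal alkyne with a hydrogen on C2, a difluoromethyl group on C9, and a triple bond between those two carbons.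

Two bonds form in each reaction: C1-C2 and O6-C9. C1-N3 drops to a single bond and C2-C9 drops to a double bond. The varied group stands directly on C1, an atom that gains a bond, and the group's own bonds are drawn unchanged. Each product is a neutral five-membered ring running through C1, N3, O6, C9 and C2, with its double bond between C2 and C9. The methyl on N3 and the difluoromethyl on C9 remain, and C1 holds a hydrogen and the varied group. The vinyl member's product keeps its vinyl double bond outside the ring.

No structure is optimised anew for the other kind of energy: geometries and harmonic frequencies are those of B3LYP-D3(BJ)/def2-SVP; a barrier means, for both members, the height above the separated molecules; the level and the medium stay the same throughout: B3LYP-D3(BJ)/def2-SVP, in the gas phase; which barrier is the lower is said only for gaps over 1.0 kcal/mol; the zero-point-corrected energy is the electronic energy plus the zero-point energy of the harmonic vibrations.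

The methyl member's barrier stands at 5.1 kcal/mol and the vinyl member's at 7.1 kcal/mol in electronic energy: the methyl member has the lower barrier, by 2.0 kcal/mol.

The barriers in the zero-point-corrected energy are 6.4 kcal/mol for the methyl member and 8.0 kcal/mol for the vinyl member; the methyl member's is the lower by 1.6 kcal/mol.

With the change of the kind of energy the methyl member's barrier moves by +1.3 kcal/mol and the vinyl member's by +0.9 kcal/mol; the gap, the vinyl member's barrier less the methyl member's, goes from +2.0 kcal/mol to +1.6 kcal/mol: a move of 0.4 kcal/mol.

Among 266 counted pairs that 274 reactions of the class form, 1.2 kcal/mol is the median size of a barrier's move and 0.1 kcal/mol that of a gap's; eight of ten gaps move by 0.3 kcal/mol or less; the order that is called in electronic energy, in 183 pairs, stands in the zero-point-corrected energy in 178, is turned round in none and is too close to call in 5; the count takes in this pair too.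

Should a further pair of this class come up, the gap in the zero-point-corrected energy is estimated as the gap in electronic energy, plus or minus 0.3 kcal/mol in eight cases of ten; a single barrier is another matter: its median move, 1.2 kcal/mol, is at least twice the gap's, 0.1 kcal/mol; how true the harmonic treatment is lies outside these numbers.

For this pair the gap's move is 0.4 kcal/mol: beyond the 0.3 kcal/mol that covers eight cases of ten; and the order stands: the lower barrier is the methyl member's in electronic energy and in the zero-point-corrected energy.

How often such an estimate holds was counted on some computed cases of the class; for further cases it may hold less often.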